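`COC(OC)[S@@:8]([S:9][CH2:6]C)=[O:2]`

S8 is a sulfinyl sulfur: it bears O2 through a double bond, a dimethoxymethyl group and S9. S9 links S8 to C6, the methylene carbon of an ethyl group, and H6 is one of the hydrogens on C6. The step as drawn is `COC(OC)[S@@:8]([S:9][CH2:6]C)=[O:2]>>C[CH:6]=[S:9].COC(OC)[S:8][OH:2]`

The step drawn here, read from left to right, is a syn elimination of a thiosulfinate over five centres, giving a thiocarbonyl compound and a sulfenic acid.

Which bonds change? H6-O2 forms, while H6-C6 and S9-S8 break. C6-S9 rises to a double bond and S8-O2 drops to a single bond. At the transition state the reacting atoms form a ring of five atoms.

What should the climb cost? The forecaster reasoned that the weak and long S9-S8 bond would cost less to cleave than a carbon-sulfur bond. It expected O2 to serve as a good internal base. It expected H6 to be somewhat activated by the neighbouring S9. The forecaster judged that the dimethoxymethyl group on S8 would withdraw electrons and lower the barrier slightly. The forecaster thought that the poor thioaldehyde product would raise the barrier, and that the weak bond and the dimethoxymethyl group would hold it back.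

What should the products cost? The forecaster reasoned that the strong H6-C6 bond and the S9-S8 bond would be traded for the H6-O2 bond and a weak pi component in C6-S9. It expected an uphill step, since the thioaldehyde would be a high-energy species.

How high is the barrier, then? The level is ωB97M-V/def2-TZVP//B3LYP-D3(BJ)/def2-SVP in the gas phase, the energies are given in electronic energy and a barrier is counted from the reactant at its lowest located minimum, unless something else is named. Reaching the saddle point takes a 28.2 kcal/mol barrier in electronic energy above the reactant at its lowest located minimum at ωB97M-V/def2-TZVP//B3LYP-D3(BJ)/def2-SVP in the gas phase. The blind forecast of 29.0 kcal/mol for the barrier in electronic energy above the reactant at its lowest located minimum at ωB97M-V/def2-TZVP//B3LYP-D3(BJ)/def2-SVP in the gas phase lies 0.8 kcal/mol over the calculated value and counts as a hit.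

What happens to that figure in other kinds of energy? Zero-point energy is the vibrational energy that a molecule keeps even in its lowest state. With this term the step shows a 24.9 kcal/mol barrier in electronic energy with zero-point energy above the reactant at its lowest located minimum at ωB97M-V/def2-TZVP//B3LYP-D3(BJ)/def2-SVP in the gas phase. In enthalpy the calculation has a 24.5 kcal/mol barrier in enthalpy above the reactant at its lowest located minimum at ωB97M-V/def2-TZVP//B3LYP-D3(BJ)/def2-SVP in the gas phase. Free energy comes next, with a 26.2 kcal/mol barrier in free energy (harmonic, 1 atm) above the reactant at its lowest located minimum at ωB97M-V/def2-TZVP//B3LYP-D3(BJ)/def2-SVP in the gas phase. A separate treatment of the low modes gives a 25.5 kcal/mol barrier in free energy (low modes after Grimme, 1 atm) above the reactant at its lowest located minimum at ωB97M-V/def2-TZVP//B3LYP-D3(BJ)/def2-SVP in the gas phase. Changing the standard state gives a 26.2 kcal/mol barrier in free energy (harmonic, 1 M) above the reactant at its lowest located minimum at ωB97M-V/def2-TZVP//B3LYP-D3(BJ)/def2-SVP in the gas phase and a 25.5 kcal/mol barrier in free energy (low modes after Grimme, 1 M) above the reactant at its lowest located minimum at ωB97M-V/def2-TZVP//B3LYP-D3(BJ)/def2-SVP in the gas phase.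

From where is the count made? The path has a starting point of its own, and from there the step has a 28.0 kcal/mol barrier in electronic energy above the minimum at the reactant end of the path at ωB97M-V/def2-TZVP//B3LYP-D3(BJ)/def2-SVP in the gas phase.

Where does the step lead? The path ends with a 15.0 kcal/mol reaction energy in electronic energy between the minima at the two ends of the path at ωB97M-V/def2-TZVP//B3LYP-D3(BJ)/def2-SVP in the gas phase. The two minima also show a 6.9 kcal/mol reaction energy in electronic energy between the minima at the two ends of the path at B3LYP-D3(BJ)/def2-SVP in the gas phase. The separated molecules bring a 17.2 kcal/mol reaction energy in electronic energy between the separate, relaxed molecules of the two sides at ωB97M-V/def2-TZVP//B3LYP-D3(BJ)/def2-SVP in the gas phase. The blind forecast of 11.0 kcal/mol for the reaction energy in electronic energy between the separate, relaxed molecules of the two sides at ωB97M-V/def2-TZVP//B3LYP-D3(BJ)/def2-SVP in the gas phase lies 6.2 kcal/mol under the calculated value.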